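Start with what is drawn. The reactant `O=[C:9](O)[O:6][NH:2][OH:3]` is a carbonic acid unit whose carbon C9 carries a carbonyl oxygen, a hydroxyl group and the oxygen O6. O6 is bonded to the nitrogen N2, which bears one hydrogen and the hydroxyl oxygen O3. The chain therefore reads C9, O6, N2, O3, with the hydroxyl group at its end, three bonds away from the carbonyl carbon.

The products are `O=[C:9](O)[OH:3]` and `[NH:2]=[O:6]`. Reading them against the reactant tells which bonds have to change. O3 keeps its hydrogen and ends up on carbon, so C9-O3 forms. The old link from the carbon to the nitrogen side, C9-O6, breaks. The hydroxyl oxygen leaves nitrogen, so N2-O3 breaks. O6 stays with N2, and N2-O6 rises to a double bond in the small fragment that departs. In effect one oxygen on carbon is exchanged for another. At the saddle point the reacting atoms C9, O6, N2 and O3 form a ring of four atoms.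

A bench chemist reading this wants to know two things. How high is the barrier for this exchange through a four-membered arrangement? And how much does the answer depend on the level named beside it?

A word on bookkeeping comes before any energy: barriers are counted from the minimum at the reactant end of the path; unless something else is named they are given in electronic energy, in the gas phase, at B3LYP-D3(BJ)/def2-SVP. All structures, the saddle point and the minima on both sides of it, were optimised at that level, and every other level is a single point on those structures.

At the geometry's own level the calculation gives a barrier of 55.0 kcal/mol in electronic energy above the minimum at the reactant end of the path at B3LYP-D3(BJ)/def2-SVP in the gas phase. The step comes with a reaction energy of -9.8 kcal/mol in electronic energy between the minima at the two ends of the path at B3LYP-D3(BJ)/def2-SVP in the gas phase.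

Next is the related level that leaves out the dispersion term. Here the result is a barrier of 55.6 kcal/mol in electronic energy above the minimum at the reactant end of the path at B3LYP/def2-SVP//B3LYP-D3(BJ)/def2-SVP in the gas phase. As for the shift, set against B3LYP-D3(BJ)/def2-SVP, B3LYP/def2-SVP//B3LYP-D3(BJ)/def2-SVP moves the barrier, counted from the minimum at the reactant end of the path, by 0.6 kcal/mol, which counts as about the same, both in electronic energy in the gas phase. The energy balance of the step is a reaction energy of -10.2 kcal/mol in electronic energy between the minima at the two ends of the path at B3LYP/def2-SVP//B3LYP-D3(BJ)/def2-SVP in the gas phase.

Now the two levels with the other basis set, one at a time. For the first, the single points yield a barrier of 63.5 kcal/mol in electronic energy above the minimum at the reactant end of the path at M06-2X/def2-TZVP//B3LYP-D3(BJ)/def2-SVP in the gas phase. Set against B3LYP-D3(BJ)/def2-SVP, M06-2X/def2-TZVP//B3LYP-D3(BJ)/def2-SVP raises the barrier, counted from the minimum at the reactant end of the path, by 8.5 kcal/mol, both in electronic energy in the gas phase. Alongside it stands a reaction energy of -6.8 kcal/mol in electronic energy between the minima at the two ends of the path at M06-2X/def2-TZVP//B3LYP-D3(BJ)/def2-SVP in the gas phase.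

For the second of them, the same structures give a barrier of 58.9 kcal/mol in electronic energy above the minimum at the reactant end of the path at ωB97M-V/def2-TZVP//B3LYP-D3(BJ)/def2-SVP in the gas phase. The step then has a reaction energy of -8.2 kcal/mol in electronic energy between the minima at the two ends of the path at ωB97M-V/def2-TZVP//B3LYP-D3(BJ)/def2-SVP in the gas phase. Set against B3LYP-D3(BJ)/def2-SVP, ωB97M-V/def2-TZVP//B3LYP-D3(BJ)/def2-SVP raises the barrier, counted from the minimum at the reactant end of the path, by 3.9 kcal/mol, both in electronic energy in the gas phase.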